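At the reactant end of the path stand two molecules, `C/[CH:4]=[N+:8](/C)[O-:5]` and `CS(=O)(=O)[C:9]#[N:2]`. In the nitrone, C4 carries a hydrogen and a methyl group and is double-bonded to N8. N8 carries a methyl group as well and is bonded to O5, with a formal positive charge on N8 and a formal negative charge on O5. In the nitrile, C9 carries a methylsulfonyl group and is triple-bonded to N2.

The whole change, as drawn, is `C/[CH:4]=[N+:8](/C)[O-:5].CS(=O)(=O)[C:9]#[N:2]>>CS(=O)(=O)[C:9]1=[N:2][C@@H:4](C)[N:8](C)[O:5]1`. As drawn, from left to right, this step is a 1,3-dipolar cycloaddition of a nitrone to a nitrile.

Reading the two sides of the drawing against each other gives the bonds to watch. Two bonds form: C4-N2 joins the carbon end of the nitrone to the nitrogen of the nitrile, and O5-C9 joins the oxygen end to the nitrile carbon. C4-N8 drops to a single bond. N2-C9 is drawn triple on the left and double on the right. On the right, C9, N2, C4, N8 and O5 stand in a ring of five atoms, in that sequence around it. The methylsulfonyl group stays on C9, and the methyl groups stay on C4 and N8. The formal charges on N8 and O5 are gone from the drawing of the ring.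

Two conventions are needed to follow these atoms along the path. Energies are given in electronic energy at B3LYP-D3(BJ)/def2-SVP in the gas phase, unless something else is named, and a barrier is counted from the complex of the two partners. The charges are IAO charges and the bond orders are of Wiberg's kind, in the IAO basis.

How long are C4-N2 and O5-C9 on the climb? 49% into the stretch of the path in which the bonds change, the electronic energy at B3LYP-D3(BJ)/def2-SVP in the gas phase stands at 14.3 kcal/mol above the complex of the two partners; C4-N2 is 2.21 Å long (bond order 0.25), O5-C9 is 1.91 Å long (0.36).

Where does the transition state lie? The transition state comes at 57% of the stretch of the path in which the bonds change.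

How far have the two forming bonds come at that point? The two forming bonds have made 40% of their change in bond order at the transition state, on average: by that measure (under 40% early, over 60% late) it is central; where it lies on the way, in per cent of the stretch, is another measure.

How high is the transition state? In the calculation the climb comes out as a 15.3 kcal/mol barrier in electronic energy above the complex of the two partners at B3LYP-D3(BJ)/def2-SVP in the gas phase. Beside it stands a 15.6 kcal/mol barrier in electronic energy above the complex of the two partners at ωB97M-V/def2-TZVP//B3LYP-D3(BJ)/def2-SVP in the gas phase.

The path runs in one stage.

On the descent, how long are C4-N2 and O5-C9? 99% into the stretch of the path in which the bonds change, the electronic energy at B3LYP-D3(BJ)/def2-SVP in the gas phase stands at 10.3 kcal/mol below the complex of the two partners; C4-N2 is 1.53 Å long (bond order 0.92), O5-C9 is 1.38 Å long (1.01).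

At 99% of that stretch the path is not yet at its end: the energy there lies 5.6 kcal/mol above the minimum at the product end of the path. The calculation gives a reaction energy in electronic energy between the minima at the two ends of the path at B3LYP-D3(BJ)/def2-SVP in the gas phase that comes to -15.9 kcal/mol.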